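Let us begin with what the forecaster had in front of it: the structures, the bonds that change, the level, the medium and the question put. It had no number of the calculation. We write the same step on our board: `COc1cccc([N:2]=[N+:7]=[N-:9])c1.N#C[C:3]#[C:1]C#N>>COc1cccc(-[n:2]2[n:7][n:9][c:1](C#N)[c:3]2C#N)c1`.

The step drawn here, read from left to right, is a 1,3-dipolar cycloaddition of an azide to an alkyne.

Partner A is `COc1cccc([N:2]=[N+:7]=[N-:9])c1`, which bears N2, N7 and N9, and partner B is `N#C[C:3]#[C:1]C#N`, which bears C1 and C3. Let us read the drawing slowly. N2 carries the aryl ring, and the ring has a methoxy group meta to that nitrogen. N7 stands in the middle of the chain and N9 is its terminal nitrogen. C1 and C3 are the two carbons of the triple bond, and each carries a cyano group. N2-C3 and N9-C1 are the new bonds. The drawn product has a new five-membered ring.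

Now we follow the forecaster from these structures. The forecaster reasoned that the two cyano groups would make partner B strongly electron-poor. It expected the empty orbital of partner B to lie low. The forecaster thought the methoxy group would make partner A a somewhat better donor. The main interaction should run from a filled orbital of partner A into that empty orbital. The forecaster concluded that the barrier should lie below that of an unactivated alkyne.

Then the two new bonds. The forecaster reasoned that any difference between them should come from partner A alone because the two carbons of partner B were equivalent. It mistook N9 for the more nucleophilic end, which in an azide is the substituted nitrogen, and it expected N2 to be the more hindered one. The forecaster concluded that N9-C1 should be the shorter bond at the transition state, with N2-C3 the longer. It expected both bonds to be still long there and partner A to be bent only partway. The forecaster judged that the heat of forming the ring should make the transition state early.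

Now we open the calculation, and we take the geometry before anything else. The path runs in one stage, and along the path N9-C1 and N2-C3 change together.

We stay for a moment with the bond at the aryl-bearing nitrogen. The optimised transition state has N2-C3 at 2.13 Å at the transition state, and the forecast of 2.30 Å for N2-C3 turned out 0.17 Å too long. Now we move across to the terminal nitrogen, where the structure shows N9-C1 at 2.15 Å; the forecast of 2.15 Å for N9-C1 turned out exactly right, which counts as a hit. For scale, we write the finished ring beside these values, with N2-C3 at 1.37 Å at the product end of the path and N9-C1 at 1.36 Å.

Lengths are one yardstick, and we want a second one for how far each bond has come; bond orders are Wiberg bond orders in the IAO basis and charges are IAO charges, at B3LYP-D3(BJ)/def2-SVP. The two new contacts carry a bond order of 0.30 for N2-C3 at the transition state and a bond order of 0.30 for N9-C1. In the old framework of the two partners we find a bond order of 2.15 for N7-N9 and a bond order of 2.22 for C3-C1. N2-C3 has covered 24% of the way to its product bond order, and N9-C1 has covered 23% of the way to its product bond order. At the transition state, N2-C3 and N9-C1 are about equally far along, and the two forming bonds have made 23% of their change in bond order on average at the transition state.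

That brings us to the place of the saddle point on the path: the blind forecast that the transition state would be early holds: the transition state is early.

Energies are what remain on the board, and we need their footing: here the level is ωB97M-V/def2-TZVP//B3LYP-D3(BJ)/def2-SVP in the gas phase, energies are told in enthalpy and a barrier is measured from the complex of the two partners, save where something else is named. Between the partners, the gap from the HOMO of partner A to the LUMO of partner B at B3LYP-D3(BJ)/def2-SVP, 2.8 eV, is smaller than the gap from the HOMO of partner B to the LUMO of partner A at B3LYP-D3(BJ)/def2-SVP, 8.0 eV. Overall, the step comes with a -65.9 kcal/mol reaction energy in enthalpy between the minima at the two ends of the path at ωB97M-V/def2-TZVP//B3LYP-D3(BJ)/def2-SVP in the gas phase.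

Let us now take the saddle point apart into distortion and interaction. In that split, the 17.6 kcal/mol of electronic energy to distort partner A, the 13.1 kcal/mol of electronic energy to distort partner B and the electronic interaction energy of -19.7 kcal/mol between them add up to the barrier of 11.0 kcal/mol in electronic energy above the separated molecules at B3LYP-D3(BJ)/def2-SVP in the gas phase. Comparing the two partners, the electronic distortion energy of partner B at B3LYP-D3(BJ)/def2-SVP in the gas phase, 13.1 kcal/mol, is smaller than that of partner A, 17.6 kcal/mol.

One figure is still missing from our board, the height of the climb from the complex. The calculation places an 18.7 kcal/mol barrier in enthalpy above the complex of the two partners at ωB97M-V/def2-TZVP//B3LYP-D3(BJ)/def2-SVP in the gas phase, and the blind forecast of 14.0 kcal/mol for the barrier in enthalpy above the complex of the two partners at ωB97M-V/def2-TZVP//B3LYP-D3(BJ)/def2-SVP in the gas phase turned out 4.7 kcal/mol too low.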